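Which bonds have to be made and broken in the step `C[C:9](=[O:8])[CH:2]=[C:1]=[O:3].[CH:10]#[CH:6]>>C[c:9]1[o:8][cH:10][cH:6][c:1](=[O:3])[cH:2]1`, and what barrier does the calculation give for it?

As drawn, from left to right, this step is a [4+2] cycloaddition of an alpha-oxoketene with an alkyne to a 4H-pyran-4-one.

Two bonds have to be made, O8-C10 and C1-C6, and no bond breaks outright; the other changes drawn are changes of bond order. One reactant, `C[C:9](=[O:8])[CH:2]=[C:1]=[O:3]`, is an open chain. In it, C9 carries the methyl group and is doubly bonded to O8, the ketone oxygen. C9 is singly bonded to C2, which carries one hydrogen. C2 is doubly bonded to C1, and C1 is doubly bonded to O3, which makes C1 the central carbon of the ketene unit. The four atoms O8, C9, C2 and C1 form the stretch that takes up the alkyne, with O8 and C1 at its two ends. The other reactant, `[CH:10]#[CH:6]`, is ethyne: C10 and C6 are joined by a triple bond, and each carries one hydrogen. Apart from the methyl group on C9 and these hydrogens, no substituent stands at any of the reacting atoms. O8 bonds to C10, and C1 bonds to C6. Within the chain, O8-C9 drops to a single bond, C9-C2 rises to a double bond and C2-C1 drops to a single bond. C10-C6 drops to a double bond. New in `C[c:9]1[cH:2][c:1](=[O:3])[cH:6][cH:10][o:8]1` is a ring of six atoms with O8 as its one oxygen; C9 bears the methyl group, C1 bears O3 as the ring ketone, and C2, C6 and C10 each bear one hydrogen.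

Gas phase, electronic energies, barriers from the separated molecules; the geometries come from B3LYP-D3(BJ)/def2-SVP.

-0.8 kcal/mol: by so much this step's barrier moves from M06-2X/def2-TZVP, 23.6 kcal/mol, to ωB97M-V/def2-TZVP, 22.8 kcal/mol.

Over 127 steps of the class, computed alike, that change has a median of -1.0 kcal/mol; its middle eight tenths run from -1.6 kcal/mol to -0.3 kcal/mol: this step lies inside that span.

Add the class's median to a barrier at M06-2X/def2-TZVP: in eight of ten or more of these steps the sum lay within 0.7 kcal/mol of the barrier at ωB97M-V/def2-TZVP; on a next step of the class allow for as much.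

On this step itself 23.6 kcal/mol with the median added gives 22.6 kcal/mol, 0.2 kcal/mol from the 22.8 kcal/mol at ωB97M-V/def2-TZVP: within that allowance; taken as it is, the barrier at M06-2X/def2-TZVP misses that at ωB97M-V/def2-TZVP by 0.8 kcal/mol; this step is itself among the 127 steps counted.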